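`CC(C)(C)/[C:9](=[CH:1]/[CH-:10][N+:6]#[C:8]C)[CH3:2]`

C9 carries a tert-butyl group and the methyl group C2, and it is joined by a double bond to C1. C8 carries a second methyl group and stands at the end of a triple bond from N6.

The reaction as drawn is `CC(C)(C)/[C:9](=[CH:1]/[CH-:10][N+:6]#[C:8]C)[CH3:2]>>CC(C)(C)[C:9](/[CH:1]=[CH:10]\[N:6]=[CH:8]\C)=[CH2:2]`.

As drawn, from left to right, this step is a [1,6] shift of hydrogen from a methyl group, cis to the dipole on the far carbon of the vinyl group, to the nitrile carbon of a C-vinyl nitrile ylide, giving a 2-azatriene.

Where do the formal charges stand? In the reactant N6 bears the positive charge and C10 the negative one, and C10 holds one hydrogen and is bonded to C1. The product is drawn with no formal charge.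

Which hydrogen changes its carbon? H2 starts on C2 and ends on C8: H2-C2 breaks and H2-C8 forms.

What becomes of the chain between those two carbons? C2-C9 rises to a double bond, which leaves C2 as a methylene end. C9-C1 drops to a single bond. C1-C10 rises to a double bond.

What is drawn at C8 in the product? It carries H2 and its methyl group, and the triple bond from N6 is now drawn double.

All barriers rest on electronic energies from B3LYP-D3(BJ)/def2-SVP; no structure was relaxed in a solvent model: each such model acts on the gas-phase geometries as they are; each barrier stands above the reactant at its lowest located minimum. In the gas phase this step's barrier is 12.8 kcal/mol; in a conductor-like polarizable continuum model of toluene it is 13.4 kcal/mol: the change of medium shifts the barrier by +0.6 kcal/mol. Looking at all 166 counted steps of this class, the shifts centre on a median of +0.6 kcal/mol, with eight of ten inside +0.4 kcal/mol to +0.8 kcal/mol; this step is one of the counted; it lies within that span. When a further step of the class is taken up, the class's rule gives that step's barrier in the conductor-like model of toluene as the one in the gas phase plus 0.6 kcal/mol; the margin that goes with the estimate is 0.2 kcal/mol, the span's greatest distance from the median; the margin tells how well the one medium's barrier can stand in for the other's, nothing on the continuum model's accuracy. Put to this step, the rule gives 12.8 kcal/mol plus 0.6 kcal/mol, or 13.4 kcal/mol: to the tenth the barrier computed in the conductor-like model of toluene; the barrier in the gas phase, left as it is, lies 0.6 kcal/mol from the value computed in the conductor-like model of toluene.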